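What is attached to the atoms that react? The step is drawn as `COC(=O)C[n:4]1[n:5][n:1][c:6](C(F)(F)F)[n:2]1>>COC(=O)C[N-:4][N+:2]#[C:6]C(F)(F)F.[N:5]#[N:1]`. The five-membered ring holds four nitrogens and one carbon. N4 carries a methylene group that leads on to a methyl ester, C6 carries a trifluoromethyl group, and N5, N1 and N2 carry no substituent. The step drawn here, read from left to right, is a loss of dinitrogen from a 2,5-disubstituted tetrazole to a nitrile imine. Which bonds must go? C6-N1 breaks and N4-N5 breaks, and N5 and N1 leave as dinitrogen.

What could be judged from the drawing alone? The forecaster reasoned that the ring must be paid for before the dinitrogen brings anything back. It thought the trifluoromethyl group on C6 should give the barrier no real help. It reasoned that the ester-bearing methylene on N4 should stabilise negative charge there and ease the climb a little. The forecaster concluded that the cost of opening the ring should set the height of the barrier. For the end of the step, it argued that losing the ring's stabilisation should roughly offset forming the nitrogen-nitrogen triple bond. It judged the remaining nitrile imine to be a high-energy dipole with separated charges. It expected the products to lie above the tetrazole.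

Before any number, what exactly is being counted? Barriers are counted from the reactant at its lowest located minimum; unless something else is named they are given in electronic energy, in the gas phase, at ωB97M-V/def2-TZVP//B3LYP-D3(BJ)/def2-SVP. How high, then, is the saddle point? The calculation arrives at a 50.7 kcal/mol barrier in electronic energy above the reactant at its lowest located minimum at ωB97M-V/def2-TZVP//B3LYP-D3(BJ)/def2-SVP in the gas phase. The blind forecast of 40.0 kcal/mol for the barrier in electronic energy above the reactant at its lowest located minimum at ωB97M-V/def2-TZVP//B3LYP-D3(BJ)/def2-SVP in the gas phase came out 10.7 kcal/mol too low.

What does a bare electronic figure leave out? Zero-point energy is the first thing to ask about, and including it brings a 47.0 kcal/mol barrier in electronic energy with zero-point energy above the reactant at its lowest located minimum at ωB97M-V/def2-TZVP//B3LYP-D3(BJ)/def2-SVP in the gas phase. Enthalpy comes next, with a 47.7 kcal/mol barrier in enthalpy above the reactant at its lowest located minimum at ωB97M-V/def2-TZVP//B3LYP-D3(BJ)/def2-SVP in the gas phase. The free energy answer is a 46.3 kcal/mol barrier in free energy (harmonic, 1 atm) above the reactant at its lowest located minimum at ωB97M-V/def2-TZVP//B3LYP-D3(BJ)/def2-SVP in the gas phase.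

That answer treats every vibration as harmonic, and a sceptic asks what happens to the soft ones. The treatment of low modes after Grimme places each vibration's entropy between that of a harmonic oscillator and that of a free rotor, the softer the vibration the closer to the rotor, while zero-point energy and enthalpy stay harmonic. With it the calculation has a 46.4 kcal/mol barrier in free energy (low modes after Grimme, 1 atm) above the reactant at its lowest located minimum at ωB97M-V/def2-TZVP//B3LYP-D3(BJ)/def2-SVP in the gas phase. The last variation is the standard state, which brings a 46.3 kcal/mol barrier in free energy (harmonic, 1 M) above the reactant at its lowest located minimum at ωB97M-V/def2-TZVP//B3LYP-D3(BJ)/def2-SVP in the gas phase and a 46.4 kcal/mol barrier in free energy (low modes after Grimme, 1 M) above the reactant at its lowest located minimum at ωB97M-V/def2-TZVP//B3LYP-D3(BJ)/def2-SVP in the gas phase.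

Where does the step lead?

The geometry level shows a reaction energy of 22.7 kcal/mol in electronic energy between the minima at the two ends of the path at B3LYP-D3(BJ)/def2-SVP in the gas phase. The path has a reaction energy of 24.7 kcal/mol in electronic energy between the minima at the two ends of the path at ωB97M-V/def2-TZVP//B3LYP-D3(BJ)/def2-SVP in the gas phase. The two sides have a reaction energy of 24.3 kcal/mol in electronic energy between the separate, relaxed molecules of the two sides at ωB97M-V/def2-TZVP//B3LYP-D3(BJ)/def2-SVP in the gas phase. The blind forecast of 10.0 kcal/mol for the reaction energy in electronic energy between the separate, relaxed molecules of the two sides at ωB97M-V/def2-TZVP//B3LYP-D3(BJ)/def2-SVP in the gas phase came out 14.3 kcal/mol too low.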